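Student: How does `CCC(C)NN=O` come apart into an imine and a nitroso compound in a single step, and what does the path look like on the way?

Start with what the drawing shows. In `C[CH2:1][CH:4](C)[NH:8][N:7]=O` the carbon C4 bears a methyl group, one hydrogen, the ethyl group whose methylene carbon is C1, and the nitrogen N8. N8 carries a hydrogen and is bonded to N7, the nitrogen of the nitroso group, which is doubly bonded to oxygen. The products are `[H]/[N:8]=[CH:4]/C` and `C[CH2:1][N:7]=O`. Reading one side against the other, C4-C1 breaks, N8-N7 breaks and C1-N7 forms, while C4-N8 rises to a double bond. The ethyl group therefore moves from carbon to the nitroso nitrogen. At the transition state the reacting atoms C1, C4, N8 and N7 make up a ring of four atoms.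

What would one expect from the structures alone? The forecaster reasoned that a saturated alkyl group migrating through a ring of this size should be orbitally awkward. It reasoned that the bonds lost and the bonds made should roughly balance, so that the energy of reaction would do nothing much to ease the climb. The forecaster argued that C1 and N7 start apart across the chain, so that C1 would have to leave C4 before it could bond to N7. In the forecaster's view the methyl group on C4 and the lone pair on N8 should support the developing imine, so that the transition state would be late. The forecaster thought that the three changes, tied to one ring, would run in a single stage.

Now follow the path. Two conventions are needed: unless something else is named, an energy here is an electronic energy at B3LYP-D3(BJ)/def2-SVP in the gas phase, and a barrier is counted from the minimum at the reactant end of the path. In addition, by bond order is meant the Wiberg bond order in the IAO basis, by charge the IAO charge.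

Look at the three bonds of the ring near the reactant end of the path: at 24% of the stretch of the path in which the bonds change the electronic energy at B3LYP-D3(BJ)/def2-SVP in the gas phase is 50.0 kcal/mol above the minimum at the reactant end of the path, with C1-N7 at 2.40 Å (bond order 0.05), C4-C1 at 1.81 Å (0.88), N8-N7 at 1.59 Å (0.87).

The next thing to ask is how high the top is. There the calculation gives a barrier in electronic energy above the minimum at the reactant end of the path at B3LYP-D3(BJ)/def2-SVP in the gas phase that comes to 72.7 kcal/mol. On the same geometries the second method yields a barrier in electronic energy above the minimum at the reactant end of the path at ωB97M-V/def2-TZVP//B3LYP-D3(BJ)/def2-SVP in the gas phase that comes to 77.6 kcal/mol. As for the height, the blind forecast of 48.0 kcal/mol for the barrier in electronic energy above the minimum at the reactant end of the path at B3LYP-D3(BJ)/def2-SVP in the gas phase was 24.7 kcal/mol too low.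

Where does that top lie? The transition state comes at 50% of the stretch of the path in which the bonds change. Regarding its character, the blind forecast that the transition state would be late does not hold: judged by how far the bond changes have come, the transition state is central.

Which of the bonds moves when? For the two bonds to C1, C4-C1 reaches half of its change at 44% of the stretch of the path in which the bonds change, and C1-N7 reaches half of its change at 58% of that stretch. Turning to the sequence: the blind forecast that C4-C1 would change before C1-N7 along the path has the numbers leaning in its favour: they put C4-C1 ahead, though not by enough on every measure for a firm call.

Does the path pause anywhere? The forecast that the path would run in one stage holds: along the path the bonds change in one stage.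

Finally, look at the same three distances near the product end, where the two fragments are taking shape: at 98% of the stretch of the path in which the bonds change the electronic energy at B3LYP-D3(BJ)/def2-SVP in the gas phase is 42.1 kcal/mol above the minimum at the reactant end of the path, with C1-N7 at 1.62 Å (bond order 0.90), C4-C1 at 2.81 Å (0.01), N8-N7 at 2.32 Å (0.07).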